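Question: for the rearrangement `C[CH2:5][NH:1][C:8](N)=[C:9](C)C>>[H]/[N:1]=[C:8](/N)[C:9](C)(C)[CH2:5]C`, what would be forecast from the structures alone for the barrier, for the two partial bonds and for the position of the transition state, and what does the calculation give?

The forecaster could see the two drawn structures, the list of bonds that change, the level of theory and the medium. It could see no energy, no geometry of the saddle point, no bond order and no charge.

The drawn structures say the following. In the reactant `C[CH2:5][NH:1][C:8](N)=[C:9](C)C` the methylene carbon C5 of the ethyl group is bonded to N1, N1 is bonded to C8, and C8 carries a second amino group and a double bond to C9, which bears two methyl groups. In the product `[H]/[N:1]=[C:8](/N)[C:9](C)(C)[CH2:5]C` the ethyl group is bonded to C9 through C5. C5-N1 breaks and C9-C5 forms. C9-C8 drops to a single bond, and C8-N1 rises to a double bond. The four reacting atoms N1, C8, C9 and C5 make a ring of four at the saddle point.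

The forecaster reasoned that a shift of an alkyl group over three atoms is electronically awkward. It reasoned that the migrating carbon would have to bridge both partners at once, and that its orbital would overlap poorly with the two of them. It therefore expected both partial bonds to be long. The breaking bond to nitrogen was thought to be a rather strong one, so the forecaster expected a high barrier. The forecaster judged the amidine product to be the better stabilised side, and it expected this to take something off the barrier. It thought that the stretched bond to nitrogen would be the shorter of the two partial bonds, and that the new carbon-carbon contact would be somewhat longer. The forecaster argued that the geometric symmetry of such a shift should keep the transition state central.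

Now the calculation, geometry before energy. The saddle point shows 2.15 Å for C5-N1 and 2.51 Å for C9-C5 at the transition state. A word on terms: by bond order is meant the Wiberg bond order in the IAO basis, by charge the IAO charge, at B3LYP-D3(BJ)/def2-SVP on the data set's geometries. The two partial bonds appear as C5-N1 with a bond order of 0.43 at the transition state and C9-C5 with a bond order of 0.35. The skeleton between them has C9-C8 with a bond order of 1.22 and C8-N1 with a bond order of 1.48. On how far each has come: C5-N1 stands at 57% of its change in bond order, and C9-C5 stands at 35% of its change in bond order. C5-N1 is further along than C9-C5 at the transition state. On average the two forming and breaking bonds stand at 46% of their change in bond order at the transition state. The migrating carbon carries a charge of -0.12 e on C5, and its two partners carry a charge of -0.14 e on C9 and a charge of -0.50 e on N1.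

For the energies a convention is needed: what follows is electronic energy at B3LYP-D3/TZVP in the gas phase wherever nothing else is named, with each barrier counted from the reactant as the data set optimised it on its own. The saddle point and the energies, at B3LYP-D3/TZVP, come from the RGD1 data set, which assigned the saddle point to this reaction with a trained classifier and reports no path followed from it at a DFT level; ours, on the data set's geometries, are the bond orders and charges, at B3LYP-D3(BJ)/def2-SVP. The data set lists this step in the opposite direction: the side told here as the reactant is the one that it lists as the product, and the barrier told here is counted from the data set's own energies of the saddle point and of that side. The calculation gives a barrier of 75.5 kcal/mol in electronic energy at B3LYP-D3/TZVP in the gas phase (above the reactant as the data set optimised it on its own). Between the two sides it gives a reaction energy of -16.4 kcal/mol in electronic energy at B3LYP-D3/TZVP in the gas phase (between the molecules of the two sides, each as the data set optimised it on its own). For the way back it gives a reverse barrier of 92.0 kcal/mol in electronic energy at B3LYP-D3/TZVP in the gas phase (above the product as the data set optimised it on its own).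

The verdicts follow item by item. On the breaking bond: the blind forecast of 2.15 Å for C5-N1 at the transition state came out exactly right, which counts as a hit. On the forming bond: the forecast of 2.25 Å for C9-C5 came out 0.26 Å too short. On the position of the transition state: the blind forecast that the transition state would be central holds: the transition state is central. On the barrier: the blind forecast of 46.0 kcal/mol for the barrier in electronic energy at B3LYP-D3/TZVP in the gas phase (above the reactant as the data set optimised it on its own) came out 29.5 kcal/mol too low.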